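Let us walk through one step together, and here it is: `CC(=O)c1co[c:6]([N:3]=[N+:7]=[N-:9])[n:5]1>>CC(=O)c1co[c:6]2[n:3][n:7][n:9][n:5]12`. The step drawn here, read from left to right, is an azide-tetrazole ring closure. What comes to mind first? The forecaster thought that the lone pair on N5 would attack the terminal azide nitrogen N9. To see what that asks of the molecule, read the drawing. The azide hangs on C6, and C6 is bonded to both the ring oxygen and N5 in a five-membered ring. The acetyl group stands on the ring carbon next to N5. What might hold the attack back? The forecaster reasoned that the ring oxygen would pull electron density from the ring and leave N5 a weak nucleophile. It reasoned that the acetyl group would drain further density from N5. Both effects should disfavor the attack, so the forecaster expected a barrier toward the upper end for closures of this kind.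

And the shape of the transition state? The forecaster pictured the forming N5-N9 bond as still long there, with the azide only partly bent. It judged that bond formation would stand roughly midway, and that the transition state should be central.

Now you can open the calculation. What follows is free energy (low modes after Grimme, 1 atm) at ωB97M-V/def2-TZVP on geometries from B3LYP-D3(BJ)/def2-SVP in the gas phase wherever nothing else is named, with each barrier counted from the reactant at its lowest located minimum. How high is the barrier, then? The calculation gives a 28.4 kcal/mol barrier in free energy (low modes after Grimme, 1 atm) above the reactant at its lowest located minimum at ωB97M-V/def2-TZVP//B3LYP-D3(BJ)/def2-SVP in the gas phase. The blind forecast of 25.0 kcal/mol for the barrier in free energy (low modes after Grimme, 1 atm) above the reactant at its lowest located minimum at ωB97M-V/def2-TZVP//B3LYP-D3(BJ)/def2-SVP in the gas phase was 3.4 kcal/mol too low. And where does the step end? The balance of the step is a reaction energy in free energy (low modes after Grimme, 1 atm) between the separate, relaxed molecules of the two sides at ωB97M-V/def2-TZVP//B3LYP-D3(BJ)/def2-SVP in the gas phase that comes to 12.2 kcal/mol. Is there an intermediate on the way? The path has a single stage.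

Turn to the new bond: the optimised structures give an N5-N9 distance of 1.35 Å at the product end of the path, and an N5-N9 distance of 1.86 Å at the transition state. The forecast of 2.05 Å for N5-N9 was 0.19 Å too long.

Now the electrons. Charges are IAO charges and bond orders are Wiberg bond orders in the IAO basis, at B3LYP-D3(BJ)/def2-SVP. What charge do the two reacting nitrogens carry? You see N5 with a charge of -0.36 e at the reactant end of the path, then N5 with a charge of -0.23 e at the transition state. The terminal nitrogen has N9 with a charge of -0.10 e at the reactant end of the path, then N9 with a charge of -0.04 e at the transition state. What of the bonds at the saddle point? The new bond shows N5-N9 with a bond order of 0.56, beside N7-N9 with a bond order of 2.02. Around C6 you find C6-N3 with a bond order of 1.27 and C6-N5 with a bond order of 1.41. How far has the new bond come on its way? N5-N9 stands at 46% of its change in bond order. The blind forecast that the transition state would be central holds: the saddle point is central.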